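What comes apart in this lactone, atom by atom, and what can be said about its barrier? Start with the drawing and the groups on its labelled atoms: `COc1ccccc1[C@:5]1(C(F)(F)F)[CH2:1][C:6](=O)[O:2]1>>COc1ccccc1[C:5](C(F)(F)F)=[CH2:1].O=[C:6]=[O:2]`. The step drawn here, read from left to right, is a loss of carbon dioxide from a beta-lactone ([2+2] cycloreversion to an alkene).

The reactant holds a four-membered ring of C5, C1, C6 and O2. C5 carries a trifluoromethyl group and an aryl ring, and that aryl ring bears a methoxy group on the carbon next to the one bonded to C5. C5 is drawn with a defined configuration. Its ring neighbour C1 is a methylene carbon. C6 is the carbonyl carbon of the lactone: it holds an oxygen outside the ring by a double bond, and it has single bonds to C1 and O2. O2 is the ring oxygen, joining C6 to C5.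

Two bonds of this ring break, C1-C6 and C5-O2, and these two share no atom. C1-C5 rises to a double bond. O2-C6 rises to a double bond. One product is the alkene, in which C1 is a methylene end and C5 holds the trifluoromethyl group and the aryl ring, with no stereocentre at C5. The other product is carbon dioxide, with C6 between O2 and the former carbonyl oxygen.

The barriers told here are electronic energies, all at B3LYP-D3(BJ)/def2-SVP; the structures are the gas-phase ones throughout, and a solvent model is laid on them in single-point calculations; a barrier is counted from the reactant at its lowest located minimum. This step has a barrier of 35.4 kcal/mol in the gas phase and one of 30.1 kcal/mol in a conductor-like polarizable continuum model of acetonitrile, and the shift is -5.3 kcal/mol. In the class as counted, 172 steps, this change of medium moves the barrier by -4.1 kcal/mol in the median; -6.8 kcal/mol to -0.6 kcal/mol covers eight of ten steps; this step is one of the counted; it lies within that span. When a further step of the class is taken up, take 4.1 kcal/mol off the value in the gas phase, and the result estimates that step's barrier in the conductor-like model of acetonitrile, in most cases within 3.5 kcal/mol (so far does the span reach from its median); the margin is on the shift alone, not on how true the continuum model is; with 3.5 kcal/mol of margin on 4.1 kcal/mol, eight cases of ten share the sign of the shift, while its size runs from -6.8 kcal/mol to -0.6 kcal/mol. With this step's own numbers the rule reads 35.4 kcal/mol less 4.1 kcal/mol, or 31.3 kcal/mol; the barrier computed in the conductor-like model of acetonitrile is 30.1 kcal/mol; the gap, 1.2 kcal/mol, lies inside the margin; the barrier in the gas phase, left as it is, lies 5.3 kcal/mol from the value computed in the conductor-like model of acetonitrile.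

How often such an estimate holds was counted on some computed cases of the class; for further cases it may hold less often.

With the geometries unchanged, a better level, ωB97M-V/def2-TZVP, gives this step a gas-phase barrier of 44.4 kcal/mol.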